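Which bonds have to be made and broken in `[BH3-:8][NH3+:4].C[C:5](C)=[N:3]c1cccc(C#N)c1>>[BH2:8][NH2:4].C[CH:5](C)[NH:3]c1cccc(C#N)c1`?

As drawn, from left to right, this step is a transfer of two hydrogens from an amine borane to an imine.

H4 passes from one nitrogen to the other: H4-N4 breaks and H4-N3 forms. H8 passes from boron to carbon: B8-H8 breaks and H8-C5 forms. In the amine borane, N4 carries a formal positive charge and three hydrogens, one of them H4. B8 carries a formal negative charge and three hydrogens, one of them H8, and a single bond joins B8 to N4 as drawn. In the imine, C5 carries two methyl groups and a double bond to N3, and N3 carries a benzene ring with a cyano group meta to the ring carbon bonded to N3. Neither C5 nor N3 bears a hydrogen yet. C5-N3 drops to a single bond. In one product, C5 now bears the former H8 and N3 bears the former H4. The other product has two hydrogens on B8, two on N4, and no formal charges as drawn.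

Measured from the separated molecules, the two barriers share one level, B3LYP-D3(BJ)/def2-SVP in the gas phase, which also gave geometries and harmonic frequencies; in this class two molecules meet at the saddle point. The energy that vibrations keep at absolute zero, the zero-point energy, differs between starting point and saddle point: that difference is added to the electronic barrier. This step shows 5.6 kcal/mol as electronic barrier and 4.6 kcal/mol with zero-point energy, hence a correction of -1.0 kcal/mol. The corrections of 113 counted steps of the class have a median of -1.4 kcal/mol; four fifths lie from -1.9 kcal/mol to -0.8 kcal/mol; the step told here lies inside that range. A margin of 0.6 kcal/mol around the electronic barrier less 1.4 kcal/mol took in at least four in five of these steps: keep it for a further step. What the median correction gives here, 4.2 kcal/mol, misses the computed 4.6 kcal/mol by 0.4 kcal/mol: inside the margin. With the geometries unchanged, a better level, ωB97M-V/def2-TZVP, gives this step an electronic barrier of 12.7 kcal/mol.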